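Before any energy comes up, look at what the two paths have in common. You start from the same two molecules, `[CH:5]#[N+:7][S-:6]` and `C[CH:2]=[O:9]`, and you can read the whole cast off those two drawings. In the dipole, C5 carries a hydrogen and is triple-bonded to N7, N7 carries a formal plus, and S6, bonded to N7, carries a formal minus. That gives you a chain of three atoms with two free ends, C5 and S6. The partner has a methyl group and a hydrogen on C2, and C2 is double-bonded to O9.

What has to happen in either case? The two ends of the chain bond to the two atoms of the carbon-oxygen double bond. Either way a five-membered ring closes. On both paths C5-N7 goes from a triple bond as drawn to a double bond, and C2-O9 drops to a single bond.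

So where is the fork? It lies in which end meets which atom. Take the carbon to dipole carbon path, drawn as `[CH:5]#[N+:7][S-:6].C[CH:2]=[O:9]>>C[C@H:2]1[CH:5]=[N:7][S:6][O:9]1`. The carbon to dipole carbon path: this way round is one of two ways in which these two partners could add; calculation alone does not settle which way such partners take in an experiment. Along this path C5-C2 forms and S6-O9 forms, and the ring runs C2, C5, N7, S6, O9, with sulfur bonded to oxygen. Now swap the ends and you have the carbon to dipole sulfur path, `[CH:5]#[N+:7][S-:6].C[CH:2]=[O:9]>>C[C@@H:2]1[S:6][N:7]=[CH:5][O:9]1`. Here C5-O9 forms and S6-C2 forms. Its product, `C[C@H:2]1[O:9][CH:5]=[N:7][S:6]1`, has the ring C2, S6, N7, C5, O9, with sulfur bonded to carbon. You have the same atoms in both rings, joined in a different order.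

Three questions are open. How far have the new bonds come at each transition state? How high is each barrier? And where do the two transition states differ in charge?

Begin with the bonds. Throughout, the charges are IAO charges and the bond orders are of Wiberg's kind, in the IAO basis, at B3LYP-D3(BJ)/def2-SVP. Walk along the carbon to dipole carbon path to its saddle point. C5-C2 has covered 44% of the way to its product bond order at the transition state of the carbon to dipole carbon path, and S6-O9 has covered 31% of the way to its product bond order. Then do the same walk on the carbon to dipole sulfur path. C5-O9 has covered 29% of the way to its product bond order at the transition state of the carbon to dipole sulfur path, and S6-C2 has covered 34% of the way to its product bond order. Where do the two saddle points stand on their paths? The transition state is early in both paths.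

Now the heights. The setting, unless another is named: electronic energy, ωB97M-V/def2-TZVP//B3LYP-D3(BJ)/def2-SVP, the gas phase; a barrier is measured from the separated molecules. How high does each path go from the common zero? From the carbon to dipole carbon path to the carbon to dipole sulfur path the barrier in electronic energy above the separated molecules at ωB97M-V/def2-TZVP//B3LYP-D3(BJ)/def2-SVP in the gas phase goes down by 12.2 kcal/mol, from 18.4 kcal/mol to 6.2 kcal/mol. Put as a verdict, the carbon to dipole sulfur path is favoured over the carbon to dipole carbon path, of the paths computed. Here is the pair once again in a second reading: the barrier in electronic energy above the separated molecules at B3LYP-D3(BJ)/def2-SVP in the gas phase on the carbon to dipole carbon path, 13.8 kcal/mol, is higher than that on the carbon to dipole sulfur path, 3.8 kcal/mol. And the two rings, what about them? For the two products, the reaction energy in electronic energy between the separate, relaxed molecules of the two sides at ωB97M-V/def2-TZVP//B3LYP-D3(BJ)/def2-SVP in the gas phase on the carbon to dipole carbon path, -27.6 kcal/mol, is higher than that on the carbon to dipole sulfur path, -42.4 kcal/mol.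

That leaves the charges, atom by atom. Start at the sulfur end of the dipole. The charge on S6 at the transition state of the carbon to dipole carbon path, 0.24 e, is more positive than that at the transition state of the carbon to dipole sulfur path, -0.03 e. The partner's atoms come next. The carbon to dipole carbon path has C2 with a charge of 0.17 e at the transition state of the carbon to dipole carbon path and O9 with a charge of -0.45 e. The carbon to dipole sulfur path has C2 with a charge of 0.20 e at the transition state of the carbon to dipole sulfur path and O9 with a charge of -0.41 e. Now go to the carbon end of the dipole. The charge on C5 at the transition state of the carbon to dipole sulfur path, 0.07 e, is more positive than that at the transition state of the carbon to dipole carbon path, -0.06 e. Does the charge on C5 at the transition state go along with the barrier in this pair? In this pair the lower barrier in electronic energy above the separated molecules at ωB97M-V/def2-TZVP//B3LYP-D3(BJ)/def2-SVP in the gas phase goes with the more positive charge on C5 at the transition state.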